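Which bonds have to be made and broken, and between which labelled atoms, in `Fc1cccc([N:7]=[N+:4]=[N-:1])c1.C/[CH:9]=[CH:3]/C=O>>C[C@H:9]1[N:7](c2cccc(F)c2)[N:4]=[N:1][C@@H:3]1C=O`? As drawn, from left to right, this step is a 1,3-dipolar cycloaddition of an azide to an alkene.

N7-C9 and N1-C3 are the two new bonds, and no pair of bonded atoms comes apart. C9-C3 drops to a single bond, and N7-N4 drops to a single bond. The azide, `[N-:1]=[N+:4]=[N:7]c1cccc(F)c1`, is a chain of three nitrogens: N7 is bonded to a benzene ring, N4 carries the formal positive charge and N1 the formal negative charge. A fluorine stands on that benzene ring, meta to N7. The alkene partner, `C/[CH:9]=[CH:3]/C=O`, is an aldehyde: C9 bears a methyl group and a hydrogen, C3 bears the formyl group and a hydrogen, and the methyl and formyl groups stand trans across C9-C3. In the product, `C[C@@H:9]1[C@@H:3](C=O)[N:1]=[N:4][N:7]1c1cccc(F)c1`, N7 carries the fluorophenyl group and is bonded to N4 and C9; N4 is bonded to N1, N1 to C3 and C3 to C9, which closes a ring through all five reacting atoms. The one double bond in that ring joins N4 to N1, and every nitrogen of the product is formally neutral. C9 carries the methyl group and C3 the formyl group, and each of these two carbons is a stereocentre as drawn.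

As its zero a barrier has the separated molecules; nothing was optimised in a solvent model: the gas-phase geometries are kept, and the energy in such a model is computed on them as they are; one level serves throughout, B3LYP-D3(BJ)/def2-SVP, and the energies are electronic. For this step the calculation gives a barrier of 13.4 kcal/mol in a conductor-like polarizable continuum model of acetonitrile and of 12.4 kcal/mol in the SMD (solvation model based on density) continuum model of acetonitrile, and the shift is -1.0 kcal/mol. Across the 647 steps counted in this class, the barrier shifts by a median of -1.4 kcal/mol, in eight of ten steps by -1.7 kcal/mol to -1.0 kcal/mol; this step belongs to those counted and lies at the upper edge of that span. Should a further step of the class come up, its barrier in the conductor-like model of acetonitrile less 1.4 kcal/mol stands for the one in the SMD model of acetonitrile, the margin being 0.4 kcal/mol, the farthest that the span runs from its median; the margin is as wide as the shift scatters in the class and says nothing of a model's accuracy. Taking this step as the case, 13.4 kcal/mol less 1.4 kcal/mol is 12.0 kcal/mol, while the SMD model of acetonitrile gives 12.4 kcal/mol; the two lie 0.4 kcal/mol apart, inside the margin; the barrier in the conductor-like model of acetonitrile, left as it is, lies 1.0 kcal/mol from the value computed in the SMD model of acetonitrile.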